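In `Clc1ccccc1[C:7]#[N+:3][O-:1].COC(=O)[C:6]#[C:9]C(F)(F)F>>COC(=O)[c:6]1[o:1][n:3][c:7](-c2ccccc2Cl)[c:9]1C(F)(F)F`, the bonds to be made are C7-C9 and O1-C6, while C7-N3 and C9-C6 are drawn as triple bonds in the reactants and as ring bonds in the product. As drawn, from left to right, this step is a 1,3-dipolar cycloaddition of a nitrile oxide to an alkyne.

What is `[O-:1][N+:3]#[C:7]c1ccccc1Cl`? It is the nitrile oxide, a linear chain of C7, N3 and O1 as drawn. C7 is triple-bonded to N3, which bears a formal positive charge. O1 is single-bonded to N3 and bears a formal negative charge. Beyond the chain, C7 carries a phenyl ring, and a chlorine atom sits on the ring carbon next to the one attached to C7.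

What is `COC(=O)[C:6]#[C:9]C(F)(F)F`? It is an alkyne with a different group at each end and no hydrogen on either alkyne carbon. C6 bears a methyl ester group, attached through its carbonyl carbon. C9 bears a trifluoromethyl group.

Which end meets which? The labels settle that. The carbon end of the nitrile oxide, C7, is joined to C9, the alkyne carbon with the trifluoromethyl group. The oxygen end, O1, is joined to C6, the alkyne carbon with the ester group.

What is new in the product? A five-membered ring runs O1, N3, C7, C9, C6 and back to O1: an isoxazole. C6 now bears O1 beside its ester group, and C9 bears C7 beside its trifluoromethyl group.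

Does any atom leave? All atoms of both reactants stand in the product, and the formal charges on N3 and O1 are gone.

On geometries from B3LYP-D3(BJ)/def2-SVP throughout: electronic energies in the gas phase, with barriers from the separated molecules. This step's barrier is 12.9 kcal/mol at M06-2X/def2-TZVP and 9.0 kcal/mol at ωB97M-V/def2-TZVP: it moves by -3.9 kcal/mol. For that change the class's median is -2.9 kcal/mol over 107 steps computed alike; eight of ten lie between -3.8 kcal/mol and -1.5 kcal/mol; this step lies under the lower end of that span. Add the class's median to a barrier at M06-2X/def2-TZVP: in eight of ten or more of these steps the sum lay within 1.4 kcal/mol of the barrier at ωB97M-V/def2-TZVP; on a next step of the class allow for as much. For this step too the sum came within the allowance: 10.0 kcal/mol, 1.0 kcal/mol from its barrier at ωB97M-V/def2-TZVP.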